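Let us put the step on the board and read it slowly: `F[C:3]([CH:8]=[CH2:6])=[CH2:9].CC/[CH:4]=[N:1]/C>>CC[C@H:4]1[CH2:9][C:3](F)=[CH:8][CH2:6][N:1]1C`.

The forecaster judged that the carbon-nitrogen double bond would be a poor dienophile. As drawn, from left to right, this step is a hetero-Diels-Alder reaction of a diene with a heterodienophile. We name the players next: partner A is `[CH2:6]=[CH:8][C:3](=[CH2:9])F`, which bears C3, C6, C8 and C9, and partner B is `CC/[CH:4]=[N:1]/C`, which bears N1 and C4.

Let us walk along the drawing. Partner A is a chain of four carbons, C9, C3, C8 and C6, with double bonds at C9-C3 and C8-C6 and a fluorine on C3. Partner B has its double bond between C4 and N1, an ethyl group on C4 and a methyl group on N1. Two bonds form, C9-C4 and C6-N1, and they close a ring of six atoms in the product. C9-C3, C8-C6 and C4-N1 each drop to a single bond, and C3-C8 rises to a double bond, with the fluorine still sitting on C3.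

What would somebody make of this with only the drawing in hand? The forecaster argued that partner B was neither strongly electron-poor nor strained, and that the methyl group on nitrogen was no activating group. The forecaster concluded that the barrier should be on the high side. The forecaster pictured the lone pair of the fluorine feeding into the diene and enlarging the electron density at C9. It reasoned that C4 would be the electrophilic end of the carbon-nitrogen double bond. The forecaster expected C9 reaching toward C4 to be the dominant interaction, with the nitrogen end lagging. C9-C4 should then be the shorter contact at the transition state and C6-N1 the longer one. The forecaster concluded that the transition state would be central.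

Now we turn to the calculation. One convention comes ahead of any energy: energies are given in electronic energy at ωB97X-D/def2-TZVP//B3LYP-D3(BJ)/def2-SVP in the gas phase and a barrier is counted from the separated molecules, unless something else is named.

We are on the exo path, and the reacting atoms form a ring of six atoms at the saddle point. What does it cost to bring the two molecules into that arrangement? Partner A comes in with an electronic distortion energy of partner A of 21.9 kcal/mol at B3LYP-D3(BJ)/def2-SVP in the gas phase. Partner B comes in with an electronic distortion energy of partner B of 7.2 kcal/mol at B3LYP-D3(BJ)/def2-SVP in the gas phase. Set against these two stands an electronic interaction energy of -10.8 kcal/mol between the two distorted partners at the transition state at B3LYP-D3(BJ)/def2-SVP in the gas phase. The 21.9 kcal/mol of electronic energy to distort partner A, the 7.2 kcal/mol of electronic energy to distort partner B and the electronic interaction energy of -10.8 kcal/mol between them add up to the barrier of 18.3 kcal/mol in electronic energy above the separated molecules at B3LYP-D3(BJ)/def2-SVP in the gas phase.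

Let us write the reference height on the board. The calculation arrives at a 23.8 kcal/mol barrier at ωB97X-D/def2-TZVP//B3LYP-D3(BJ)/def2-SVP in the gas phase, in electronic energy, above the separated molecules; the blind forecast of 28.0 kcal/mol for the barrier in electronic energy above the separated molecules at ωB97X-D/def2-TZVP//B3LYP-D3(BJ)/def2-SVP in the gas phase was 4.2 kcal/mol too high. For the step as a whole we note a reaction energy of -32.7 kcal/mol at ωB97X-D/def2-TZVP//B3LYP-D3(BJ)/def2-SVP in the gas phase, in electronic energy, between the separate, relaxed molecules of the two sides.

Now the geometry, and we begin with the carbon-carbon contact. Our yardstick is C9-C4 measuring 1.55 Å at the product end of the path. The saddle-point structure has C9-C4 measuring 2.54 Å at the transition state; the forecast of 2.12 Å for C9-C4 was 0.42 Å too short.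

The carbon-nitrogen contact gets the same treatment, with C6-N1 measuring 1.46 Å at the product end of the path as its yardstick. In the optimised structure we read C6-N1 measuring 1.89 Å at the transition state. The forecast of 2.50 Å for C6-N1 was 0.61 Å too long.

Next we look at the electrons. We fix our terms here: bond orders are Wiberg bond orders in the IAO basis and charges are IAO charges, at B3LYP-D3(BJ)/def2-SVP. The two new contacts show a C9-C4 bond order of 0.24 at the transition state and a C6-N1 bond order of 0.51. In the chain of partner A we find a C3-C8 bond order of 1.32, a C9-C3 bond order of 1.54 and a C8-C6 bond order of 1.38. The old double bond of partner B carries a C4-N1 bond order of 1.58.

What passes between the two molecules? Across the gap, partner B has given up 0.09 e of charge at the transition state, and partner A has taken up 0.09 e of charge at the transition state. Let us look at the two atoms of the carbon-nitrogen contact. On C6 we set -0.27 e on C6 at the reactant end of the path beside -0.15 e on C6 at the transition state. On N1 we set -0.27 e on N1 at the reactant end of the path beside -0.20 e on N1 at the transition state.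

How many stages does the path have? The path has a single stage. And how far have the new bonds come at the top? C9-C4 stands at 24% of its change in bond order at the transition state. C6-N1 stands at 50% of its change in bond order. The two forming bonds have made 37% of their change in bond order on average, and the step has a synchronicity of 0.66 at the transition state. The blind forecast that the transition state would be central does not hold: this is an early transition state.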